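Two groups flank the reacting atoms in the reaction `C/[C:5](=[CH:8]/[C:3](C1CCC1)=[O:4])[O:1][CH:9]=O>>C[C:5](/[CH:8]=[C:3](/C1CCC1)[O:4][CH:9]=O)=[O:1]`: a methyl group sits on C5 and a cyclobutyl ring on C3. Between these two carbons lies C8, which carries one hydrogen and is double-bonded to C5 on the left of the arrow. C3 bears a carbonyl oxygen, O4, and C5 bears O1, which links to the formyl carbon C9. Along the chain, the reactant runs from O1 through C5, C8 and C3 to O4: five atoms with an oxygen at each end. One of these oxygens is a carbonyl oxygen, and the other carries the formyl group. The drawn double-bond geometry places O1 and C3 on the same side of C5-C8. On the right of the arrow C9 sits on O4, and O1 has become the carbonyl oxygen on C5. So the formyl group has passed from one end of the chain to the other. What must change can be counted from the two drawings: one bond forms, O4-C9, and one breaks, O1-C9. The double bonds of the chain change places as well, and the product has its carbon-carbon double bond between C3 and C8. The product is thus the same kind of molecule as the reactant with its two ends exchanged: the carbonyl group now stands next to the methyl group, and the formyloxy group next to the cyclobutyl ring.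

Each number in a solvent rests on single points at the gas-phase geometries, in electronic energy at B3LYP-D3(BJ)/def2-SVP, and is set against the gas phase; the barrier is counted from the minimum at the reactant end of the path; up to 0.5 kcal/mol counts as about the same. For this transfer of the formyl group the calculation finds a barrier of 10.3 kcal/mol in the gas phase. C9 keeps its hydrogen and its doubly bonded oxygen from one side of the arrow to the other. With the conductor-like model, acetonitrile raises the barrier by 0.1 kcal/mol; toluene raises it by 0.1 kcal/mol: both count as about the same as in the gas phase. With SMD, acetonitrile lowers the barrier by 0.2 kcal/mol; toluene lowers it by 0.3 kcal/mol: both count as about the same as in the gas phase. Which of the two continuum models is used, the conductor-like one or SMD, moves the barrier by no more than 0.5 kcal/mol for either solvent. The methyl group on C5 and the cyclobutyl ring on C3 stay attached as drawn on both sides of the arrow. By charge is meant the IAO charge. The labelled atoms are the oxygens O1 and O4, the chain carbons C3, C5 and C8, and the formyl carbon C9; at them O4-C9 forms, O1-C9 breaks, C3-C8 and C5-O1 each rise to a double bond, and O4-C3 and C8-C5 each drop to a single bond. At the transition state the labelled atoms bear 0.12 e more charge, signs aside, than at the reactant end of the path. Take 100 steps computed alike whose labelled atoms bear over 0.10 e more charge, signs aside, at the transition state: acetonitrile in the conductor-like model lowers the barrier in 64 of them, leaves it about the same in 20 and raises it in 16; this step is among the 20 with about the same barrier; in SMD acetonitrile leaves this step's barrier about the same.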